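What is the barrier of the step `C[C:5]1=[C:6](C)[C@@H:9](C(F)(F)F)[C:4]1=O>>C[C:5](/[C:6](C)=[CH:9]\C(F)(F)F)=[C:4]=O`, and what does its transition state look like?

The forecaster thought that the whole cost of this step would lie in the cleavage of one single bond, with no new bond to pay for it. It reasoned that the opened product would repay only part of that cost.

The step drawn here, read from left to right, is an electrocyclic ring opening of a cyclobutenone to a vinylketene.

The reactant holds a four-membered ring. C4 carries the carbonyl oxygen, C5 and C6 carry one methyl group each, and C9 carries a hydrogen and the trifluoromethyl group. Read from the two sides of the drawing, C4-C9 breaks, C4-C5 rises to a double bond, C6-C9 rises to a double bond and C5-C6 drops to a single bond. The two methyl groups stay on their carbons.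

The forecaster reasoned that the two groups on C9 would have to rotate, one inward and the other outward. It reasoned that the drawn product places the trifluoromethyl group on the same side of the new double bond as the ketene carbon. The forecaster concluded that this group would have to turn inward toward the forming ketene. That turn was expected to be the less comfortable direction, with the group pressing toward the ketene fragment and its orbitals doing nothing favourable for the breaking bond. The forecaster expected this path to lie above the opening of an unsubstituted cyclobutenone. The forecaster judged that an inward penalty should come on top of the intrinsic barrier of the opening. For the transition state the forecaster pictured C4-C9 as clearly stretched, with the ketene only partly formed. The forecaster judged such a transition state to be central.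

Now the calculation. What follows is electronic energy with zero-point energy at ωB97M-V/def2-TZVP on geometries from B3LYP-D3(BJ)/def2-SVP in the gas phase wherever nothing else is named, with each barrier counted from the reactant at its lowest located minimum.

For this opening the calculation gives a barrier in electronic energy with zero-point energy above the reactant at its lowest located minimum at ωB97M-V/def2-TZVP//B3LYP-D3(BJ)/def2-SVP in the gas phase that comes to 29.2 kcal/mol. The blind forecast of 34.0 kcal/mol for the barrier in electronic energy with zero-point energy above the reactant at its lowest located minimum at ωB97M-V/def2-TZVP//B3LYP-D3(BJ)/def2-SVP in the gas phase lies 4.8 kcal/mol over the calculated value.

Between the two ends of the step stands an 8.3 kcal/mol reaction energy in electronic energy with zero-point energy between the separate, relaxed molecules of the two sides at ωB97M-V/def2-TZVP//B3LYP-D3(BJ)/def2-SVP in the gas phase. The path runs in one stage.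

Along that path the optimised structures show a C4-C9 distance of 1.58 Å at the reactant end of the path, then a C4-C9 distance of 2.22 Å at the transition state. The forecast of 2.12 Å for C4-C9 is 0.10 Å shorter than the calculated value and counts as a hit.

Charges and bond orders come next. By bond order is meant the Wiberg bond order in the IAO basis, by charge the IAO charge, at B3LYP-D3(BJ)/def2-SVP. On the carbon of the carbonyl group the calculation has a charge of 0.37 e on C4 at the reactant end of the path, then a charge of 0.42 e on C4 at the transition state. The carbon bearing the trifluoromethyl group carries a charge of -0.22 e on C9 at the reactant end of the path, then a charge of -0.31 e on C9 at the transition state.

The saddle point has a bond order of 0.33 for C4-C9, beside a bond order of 1.33 for C4-C5. The remaining pair of bonds shows a bond order of 1.32 for C6-C9 and a bond order of 1.36 for C5-C6. C4-C9 stands at 67% of its change in bond order.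

That leaves the position of the saddle point on the path. The blind forecast that the transition state would be central does not hold: this is a late transition state.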